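`C[O:1][C:3][CH2:2]F`

When the group on C2 is changed, which quantity at the transition state moves along with the barrier?

Take the fluoro member as drawn: `C[O:1][C:3][CH2:2]F>>C[O:1]/[CH:3]=[CH:2]/F`. C3 carries the methoxy oxygen O1 and C2, and in the reactant it has no hydrogen. C2 holds H2. The reaction carries that hydrogen across one carbon-carbon bond: H2-C3 forms, H2-C2 breaks, and C2-C3 rises to a double bond. All six members share these changes, and they share the methoxy group on C3. What has to be asked, then, is what differs, and where it stands.

It stands on C2 itself, the carbon that gives up H2. The fluoro member has a fluorine directly on that carbon; in the other five members a carbon of the group is bound there. Three of these groups are a single carbon with no, two or three fluorines: the methyl, difluoromethyl and trifluoromethyl members, drawn as `CC[C]OC`, `CO[C]CC(F)F` and `CO[C]CC(F)(F)F`. The other two are five-membered rings bound through a ring carbon: `CO[C]CC1OCCO1` has two ring oxygens, both on that carbon, and `CO[C]Cc1ccco1` has one ring oxygen, next to that carbon.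

Does any of this show up in the height of the climb? A sceptic wants the barriers in hand before any talk of groups. Unless something else is named, an energy here is an electronic energy at ωB97M-V/def2-TZVP on geometries from B3LYP-D3(BJ)/def2-SVP in the gas phase, and a barrier is counted from the minimum at the reactant end of the path. In rising order of the barrier in electronic energy above the minimum at the reactant end of the path at ωB97M-V/def2-TZVP//B3LYP-D3(BJ)/def2-SVP in the gas phase: the 2-furyl member, 20.9 kcal/mol, and the methyl member, 21.2 kcal/mol, about the same; the 1,3-dioxolan-2-yl member, 23.2 kcal/mol, and the fluoro member, 23.7 kcal/mol, and the difluoromethyl member, 23.8 kcal/mol, about the same; the trifluoromethyl member, 26.7 kcal/mol. Across the six, the calculation finds a range of 5.8 kcal/mol between the lowest and the highest value of the barrier in electronic energy above the minimum at the reactant end of the path at ωB97M-V/def2-TZVP//B3LYP-D3(BJ)/def2-SVP in the gas phase in the series.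

Do those barriers belong to saddle points of one kind, or does the saddle point move along the path from member to member? For what comes next, the bond orders are of Wiberg's kind, in the IAO basis and the charges are IAO charges, at B3LYP-D3(BJ)/def2-SVP. The transition state is central in all six members. Take the 1,3-dioxolan-2-yl member: at the transition state of the 1,3-dioxolan-2-yl member, H2-C2 and H2-C3 are about equally far along, and on average the two forming and breaking bonds stand at 50% of their change in bond order at the transition state of the 1,3-dioxolan-2-yl member. How evenly do its bond changes run? The computed structure has a synchronicity of 0.96 at the transition state of the 1,3-dioxolan-2-yl member. How do two members with other groups stand? Here on average the two forming and breaking bonds stand at 51% of their change in bond order at the transition state of the methyl member, and on average the two forming and breaking bonds stand at 48% of their change in bond order at the transition state of the 2-furyl member.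

That leaves the charges, atom by atom, and the place to begin is C2, the atom that bears the group. What does each member have there? Three of the groups give C2 with a charge of 0.11 e at the transition state of the fluoro member, C2 with a charge of -0.25 e at the transition state of the trifluoromethyl member and C2 with a charge of -0.16 e at the transition state of the methyl member. Next come C2 with a charge of -0.22 e at the transition state of the 1,3-dioxolan-2-yl member, C2 with a charge of -0.22 e at the transition state of the difluoromethyl member and C2 with a charge of -0.20 e at the transition state of the 2-furyl member. Does the charge on C2 go along with the barrier?

Among the six members, in seven of the nine pairs that differ in both, the lower barrier in electronic energy above the minimum at the reactant end of the path at ωB97M-V/def2-TZVP//B3LYP-D3(BJ)/def2-SVP in the gas phase goes with the more positive charge on C2 at the transition state, in the other two with the more negative; in two further pairs the barrier differs though that charge does not.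

Now the neighbouring carbon, the one that takes up H2. In rising order of the charge on C3 at the transition state: the 1,3-dioxolan-2-yl member, -0.11 e, and the 2-furyl member, -0.11 e, and the fluoro member, -0.11 e, and the methyl member, -0.11 e, about the same; the difluoromethyl member, -0.08 e, and the trifluoromethyl member, -0.06 e, about the same. Does the charge on C3 go along with the barrier?

Among the six members, in every pair that differs in both, the lower barrier in electronic energy above the minimum at the reactant end of the path at ωB97M-V/def2-TZVP//B3LYP-D3(BJ)/def2-SVP in the gas phase goes with the more negative charge on C3 at the transition state; in five further pairs the barrier differs though that charge does not.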